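Which bonds change in the step `C/[C:4](C1OCCO1)=[S+:1]\[O-:3].COC(=O)[CH:2]=[CH2:5]>>COC(=O)[C@H:2]1[O:3][S:1][C@@:4](C)(C2OCCO2)[CH2:5]1`, and what correction does its barrier carry?

The ring of reacting atoms at the saddle point has five atoms: C4, S1, O3, C2 and C5. The step drawn here, read from left to right, is a 1,3-dipolar cycloaddition of a sulfine (a thiocarbonyl oxide) to an alkene. This sulfine has two forms, and this step starts from the one with the larger group on carbon across from the oxygen; its barrier and reaction energy count from that form alone.

The sulfine is `C/[C:4](=[S+:1]\[O-:3])C1OCCO1`: C4 is doubly bonded to S1, S1 carries a formal positive charge, and O3, bonded to S1, carries a formal negative charge. Beside S1, C4 bears a methyl group and a dioxolane ring, a five-membered ring with two oxygens, joined to C4 through the carbon that stands between those oxygens. The alkene is methyl acrylate, `[CH2:5]=[CH:2]C(=O)OC`: C2 bears one hydrogen and the methoxycarbonyl group, and C5 is the methylene end, doubly bonded to C2. Two bonds form: C4-C5 joins the carbon of the sulfine to the methylene end, and O3-C2 joins the oxygen of the sulfine to the carbon that bears the ester group. C4-S1 drops to a single bond, and C5-C2 drops to a single bond. The saddle point is endo and s-cis, with methoxycarbonyl as the reference group on the alkene. The product `COC(=O)[C@@H:2]1[CH2:5][C@:4](C)(C2OCCO2)[S:1][O:3]1` holds a new five-membered ring of one sulfur, one oxygen and three carbons, and S1 and O3 are now neutral. C4 now bears C5, S1, the methyl group and the dioxolane ring; C2 bears O3, C5, hydrogen and the ester group.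

One level throughout, B3LYP-D3(BJ)/def2-SVP, geometries and harmonic frequencies included; 298.15 K, ideal gases at 1 atm each; in this class two molecules meet at the saddle point; each barrier is taken from the separated molecules. A free energy of activation holds more than the electronic barrier: the changes in zero-point energy and thermal enthalpy, and the entropy change times minus the temperature. +16.4 kcal/mol: that is the correction of this step, whose barrier is 6.5 kcal/mol in electronic energy and 22.9 kcal/mol in free energy. Two molecules become one unit at the saddle point, so free motion turns into vibration: the entropy term alone comes to +15.5 kcal/mol. Among 491 steps of this class the correction runs from +14.0 kcal/mol to +15.8 kcal/mol in four cases of five, with +14.9 kcal/mol as its median; the step told here lies over that range. On a further step of the class add 14.9 kcal/mol to the electronic barrier and keep a margin of 0.9 kcal/mol: that held in at least four of five counted steps. The rule's answer for this step is 21.4 kcal/mol, the calculated barrier 22.9 kcal/mol; they part by 1.5 kcal/mol: outside the margin. Oxidised sulfur needs a larger basis than def2-SVP. This step's electronic barrier is better taken from ωB97M-V/def2-TZVP, which on the same geometries gives 19.0 kcal/mol.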